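`CC/[CH:9]=[N+:4](/C)[O-:6].C[C:8](C)=[CH:1][N+](=O)[O-]`

An ethyl group sits on C9 and a methyl group on N4 in `CC/[CH:9]=[N+:4](/C)[O-:6]`. Two methyl groups sit on C8 and a nitro group on C1 in `C[C:8](C)=[CH:1][N+](=O)[O-]`. O6 carries the negative formal charge, and N4 carries the positive one. I draw the other side: `CC[C@H:9]1[N:4](C)[O:6][C:8](C)(C)[C@H:1]1[N+](=O)[O-]`. C9-C1 forms and O6-C8 forms. C9-N4 drops to a single bond and C1-C8 drops to a single bond. The product holds a ring of five atoms.

As drawn, from left to right, this step is a 1,3-dipolar cycloaddition of a nitrone to an alkene.

Now I ask how high the climb is. I take the blind forecast's case first. The forecaster reasoned that the nitro group on C1 would lower the barrier. It expected the two methyl groups on C8 to raise it. For the reaction energy, the forecaster reasoned that two sigma bonds replacing two pi bonds would release much energy. It expected the product ring to give some of that back at the quaternary carbon next to oxygen. It thought that the nitro group would lose its conjugation with the alkene.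

Time for numbers. The level is ωB97M-V/def2-TZVP//B3LYP-D3(BJ)/def2-SVP in the gas phase, the energies are given in electronic energy and a barrier is counted from the separated molecules, unless something else is named. The path computed for this step runs through the exo saddle point, though the endo one is lower in energy. The step needs a barrier that comes to 10.1 kcal/mol in electronic energy above the separated molecules at ωB97M-V/def2-TZVP//B3LYP-D3(BJ)/def2-SVP in the gas phase. The blind forecast of 16.0 kcal/mol for the barrier in electronic energy above the separated molecules at ωB97M-V/def2-TZVP//B3LYP-D3(BJ)/def2-SVP in the gas phase proved 5.9 kcal/mol too high.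

Next I walk through the other kinds of energy. With zero-point energy I get a barrier that comes to 11.7 kcal/mol in electronic energy with zero-point energy above the separated molecules at ωB97M-V/def2-TZVP//B3LYP-D3(BJ)/def2-SVP in the gas phase. Enthalpy gives a barrier that comes to 11.0 kcal/mol in enthalpy above the separated molecules at ωB97M-V/def2-TZVP//B3LYP-D3(BJ)/def2-SVP in the gas phase. Free energy comes next, with a barrier that comes to 25.9 kcal/mol in free energy (harmonic, 1 atm) above the separated molecules at ωB97M-V/def2-TZVP//B3LYP-D3(BJ)/def2-SVP in the gas phase. Treating the low modes after Grimme, I reach a barrier that comes to 26.1 kcal/mol in free energy (low modes after Grimme, 1 atm) above the separated molecules at ωB97M-V/def2-TZVP//B3LYP-D3(BJ)/def2-SVP in the gas phase.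

The standard state of a free energy fixes the reference amount of each species: a pressure for a gas, a molar concentration for a dissolved one. For the molar state, the harmonic treatment gives a barrier that comes to 24.0 kcal/mol in free energy (harmonic, 1 M) above the separated molecules at ωB97M-V/def2-TZVP//B3LYP-D3(BJ)/def2-SVP in the gas phase. With the low modes after Grimme it is a barrier that comes to 24.2 kcal/mol in free energy (low modes after Grimme, 1 M) above the separated molecules at ωB97M-V/def2-TZVP//B3LYP-D3(BJ)/def2-SVP in the gas phase.

Where does my count begin? The step also shows a barrier that comes to 18.6 kcal/mol in electronic energy above the complex of the two partners at ωB97M-V/def2-TZVP//B3LYP-D3(BJ)/def2-SVP in the gas phase. Counted from the complex of the two partners the barrier in electronic energy at B3LYP-D3(BJ)/def2-SVP in the gas phase is 11.3 kcal/mol higher than counted from the separated molecules. One caution: in a basis of this size each partner borrows the other's basis functions once the two are close, which lowers the complex and the transition state by a few kcal/mol against the separated molecules (basis-set superposition).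

Where does the step lead? I find a -20.7 kcal/mol reaction energy in electronic energy between the minima at the two ends of the path at ωB97M-V/def2-TZVP//B3LYP-D3(BJ)/def2-SVP in the gas phase. I also have a -13.9 kcal/mol reaction energy in electronic energy between the minima at the two ends of the path at B3LYP-D3(BJ)/def2-SVP in the gas phase. The separate sides show a -33.8 kcal/mol reaction energy in electronic energy between the separate, relaxed molecules of the two sides at ωB97M-V/def2-TZVP//B3LYP-D3(BJ)/def2-SVP in the gas phase. The blind forecast of -27.0 kcal/mol for the reaction energy in electronic energy between the separate, relaxed molecules of the two sides at ωB97M-V/def2-TZVP//B3LYP-D3(BJ)/def2-SVP in the gas phase proved 6.8 kcal/mol too high.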